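What do the drawn structures alone say? In `C[C@@H:9](c1ccoc1)/[CH:2]=[CH:3]\[CH:5]=[CH2:1]` the carbon C9 carries four things: a methyl group, a furan ring attached through one of its carbons, the hydrogen H9, and the chain that runs from C2 over C3 and C5 to the methylene end C1. In that chain C2-C3 and C5-C1 are drawn double, with a single bond C3-C5 between them. In the product `C/[C:9](c1ccoc1)=[CH:2]/[CH:3]=[CH:5]\[CH3:1]` the former H9 stands on C1, which has become a methyl group.

Which bonds must change to get from one to the other? H9-C9 breaks and H9-C1 forms. C9-C2 rises to a double bond. C3-C5 rises to a double bond. C2-C3 drops to a single bond and C5-C1 drops to a single bond. The new double bond at C9 stands next to the furan ring and the methyl group. That much is bookkeeping, and it tells nothing about the height of the saddle point.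

A barrier is always a barrier at some level. What has to be fixed ahead of any number? The convention is this one: unless something else is named, an energy here is an electronic energy at B3LYP-D3(BJ)/def2-SVP in the gas phase, and a barrier is counted from the reactant at its lowest located minimum. The saddle point and both minima were optimised at B3LYP-D3(BJ)/def2-SVP; the other levels are single points on those geometries.

How far does the number depend on the level chosen? Take the basis set alone for a start: set against B3LYP-D3(BJ)/def2-SVP, B3LYP-D3(BJ)/6-31G(d)//B3LYP-D3(BJ)/def2-SVP moves the barrier, counted from the reactant at its lowest located minimum, by 0.8 kcal/mol, which counts as about the same, both in electronic energy in the gas phase. What happens on going to another method? Here set against B3LYP-D3(BJ)/def2-SVP, M06-2X/6-311+G(d,p)//B3LYP-D3(BJ)/def2-SVP raises the barrier, counted from the reactant at its lowest located minimum, by 3.8 kcal/mol, both in electronic energy in the gas phase. With the other basis set beside it, set against B3LYP-D3(BJ)/def2-SVP, M06-2X/def2-TZVP//B3LYP-D3(BJ)/def2-SVP raises the barrier, counted from the reactant at its lowest located minimum, by 4.3 kcal/mol, both in electronic energy in the gas phase. One level remains to be asked about, and set against B3LYP-D3(BJ)/def2-SVP, ωB97X-D/6-311+G(d,p)//B3LYP-D3(BJ)/def2-SVP raises the barrier, counted from the reactant at its lowest located minimum, by 3.8 kcal/mol, both in electronic energy in the gas phase.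

And the barriers themselves, which a reader wants to quote? In the same order of levels, with the saddle point and the minima on both sides kept as optimised at B3LYP-D3(BJ)/def2-SVP, the barrier in electronic energy above the reactant at its lowest located minimum in the gas phase comes to 33.3 kcal/mol at B3LYP-D3(BJ)/def2-SVP, 34.1 kcal/mol at B3LYP-D3(BJ)/6-31G(d), 37.0 kcal/mol at M06-2X/6-311+G(d,p), 37.5 kcal/mol at M06-2X/def2-TZVP and 37.0 kcal/mol at ωB97X-D/6-311+G(d,p).

What does the step give back once H9 has arrived on C1? At the geometry's own level the computation yields a -7.1 kcal/mol reaction energy in electronic energy between the separate, relaxed molecules of the two sides at B3LYP-D3(BJ)/def2-SVP in the gas phase. The next level in the row has a -8.1 kcal/mol reaction energy in electronic energy between the separate, relaxed molecules of the two sides at B3LYP-D3(BJ)/6-31G(d)//B3LYP-D3(BJ)/def2-SVP in the gas phase. Then comes a -5.1 kcal/mol reaction energy in electronic energy between the separate, relaxed molecules of the two sides at M06-2X/6-311+G(d,p)//B3LYP-D3(BJ)/def2-SVP in the gas phase. Beside it stands a -5.6 kcal/mol reaction energy in electronic energy between the separate, relaxed molecules of the two sides at M06-2X/def2-TZVP//B3LYP-D3(BJ)/def2-SVP in the gas phase. The row closes with a -5.2 kcal/mol reaction energy in electronic energy between the separate, relaxed molecules of the two sides at ωB97X-D/6-311+G(d,p)//B3LYP-D3(BJ)/def2-SVP in the gas phase.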